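`[H]/N=C\[C:9]12O[N:6]1[C:5](N)=[CH:2]2`

Bond bookkeeping to start: C9-N6 breaks, and that is the only bond of the step that is cut. No new bond is made. The whole step is `[H]/N=C\[C:9]12O[N:6]1[C:5](N)=[CH:2]2>>[H]/N=C\[c:9]1o[n:6][c:5](N)[cH:2]1`.

Reading the reactant `[H]/N=C\[C:9]12O[N:6]1[C:5](N)=[CH:2]2`: C9 carries the imine side chain and is bonded to the ring oxygen, to N6 and to C2. The oxygen is also bonded to N6, so C9, the oxygen and N6 make a three-membered ring. C9, N6, C5 and C2 make a four-membered ring, and C9-N6 is the bond the two rings share. C5 bears the amino group and is drawn with a double bond to C2.

Cutting the shared bond merges the two small rings into one. The product `[H]/N=C\[c:9]1o[n:6][c:5](N)[cH:2]1` is a five-membered ring running through C9, the oxygen, N6, C5 and C2, with the imine side chain still on C9 and the amino group still on C5. The drawn double bonds are redistributed around that ring, which involves C9-C2, C5-C2 and C5-N6.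

The saddle point and the minima on both sides were optimised at B3LYP-D3(BJ)/def2-SVP, and every other level below is a single point on those structures. Convention for these notes: energies are given in electronic energy at B3LYP-D3(BJ)/def2-SVP in the gas phase, unless something else is named, and a barrier is counted from the minimum at the reactant end of the path.

Questions to keep open. What does taking away the dispersion term do to the barrier of this ring opening? What happens on going to each of the two levels with the triple-zeta basis? How high is the barrier at each level in the end?

Shifts come ahead of the absolute values, with the closest relative of the geometry's own level at the top of the order. Here set against B3LYP-D3(BJ)/def2-SVP, B3LYP/def2-SVP//B3LYP-D3(BJ)/def2-SVP moves the barrier, counted from the minimum at the reactant end of the path, by 0.2 kcal/mol, which counts as about the same, both in electronic energy in the gas phase. Next level: set against B3LYP-D3(BJ)/def2-SVP, M06-2X/def2-TZVP//B3LYP-D3(BJ)/def2-SVP raises the barrier, counted from the minimum at the reactant end of the path, by 3.8 kcal/mol, both in electronic energy in the gas phase. And for the remaining one, set against B3LYP-D3(BJ)/def2-SVP, ωB97M-V/def2-TZVP//B3LYP-D3(BJ)/def2-SVP raises the barrier, counted from the minimum at the reactant end of the path, by 2.5 kcal/mol, both in electronic energy in the gas phase.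

Now the barriers themselves, same order of levels. For the cleavage of the shared bond, the barrier in electronic energy above the minimum at the reactant end of the path in the gas phase, always with the saddle point and the minima on both sides as optimised at B3LYP-D3(BJ)/def2-SVP, comes to 19.5 kcal/mol at B3LYP-D3(BJ)/def2-SVP, 19.7 kcal/mol at B3LYP/def2-SVP, 23.3 kcal/mol at M06-2X/def2-TZVP and 21.9 kcal/mol at ωB97M-V/def2-TZVP.

Reaction energies get their own paragraph. At the geometry's own level the calculation gives a -71.2 kcal/mol reaction energy in electronic energy between the minima at the two ends of the path at B3LYP-D3(BJ)/def2-SVP in the gas phase. The dispersion-free single point yields a -70.8 kcal/mol reaction energy in electronic energy between the minima at the two ends of the path at B3LYP/def2-SVP//B3LYP-D3(BJ)/def2-SVP in the gas phase. The third level in the order has a -65.7 kcal/mol reaction energy in electronic energy between the minima at the two ends of the path at M06-2X/def2-TZVP//B3LYP-D3(BJ)/def2-SVP in the gas phase. The fourth comes out with a -65.7 kcal/mol reaction energy in electronic energy between the minima at the two ends of the path at ωB97M-V/def2-TZVP//B3LYP-D3(BJ)/def2-SVP in the gas phase.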